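The ring of `[O:4]=[C:2]1[CH2:7][C:3](F)=[C:5](Cl)[CH2:9]1` has five atoms. Its carbonyl carbon C2 stands between two methylene carbons, C7 and C9. C7 is joined to C3, which bears the fluorine, and C9 is joined to C5, which bears the chlorine, and C3 and C5 share the ring double bond. Drawn with labels, the step is `F[C:3]1=[C:5](Cl)[CH2:9][C:2](=[O:4])[CH2:7]1>>[O+:4]#[C-:2].F[C:3](=[CH2:7])[C:5](Cl)=[CH2:9]`. The step drawn here, read from left to right, is a cheletropic loss of carbon monoxide from a cyclic ketone to a diene. C7-C2 and C9-C2 break, and C2 leaves with O4 as carbon monoxide. C7-C3 rises to a double bond, as does C5-C9, C2-O4 rises to a triple bond, and C3-C5 drops to a single bond.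

The forecaster reasoned that both carbon-carbon single bonds would have to lengthen before the new pi bonds were well formed. It expected the barrier to come from that lengthening. For the balance of the step, the forecaster judged that two single bonds would be traded for one additional pi bond and a stronger carbon-oxygen bond. It expected this trade to leave the products uphill in electronic energy, before any gain from forming two fragments.

A number needs a convention first: unless something else is named, an energy here is an electronic energy at ωB97M-V/def2-TZVP on geometries from B3LYP-D3(BJ)/def2-SVP in the gas phase, and a barrier is counted from the reactant at its lowest located minimum. The calculation finds a 56.5 kcal/mol barrier in electronic energy above the reactant at its lowest located minimum at ωB97M-V/def2-TZVP//B3LYP-D3(BJ)/def2-SVP in the gas phase. The blind forecast of 50.0 kcal/mol for the barrier in electronic energy above the reactant at its lowest located minimum at ωB97M-V/def2-TZVP//B3LYP-D3(BJ)/def2-SVP in the gas phase lies 6.5 kcal/mol under the calculated value.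

The first correction is zero-point energy. It leaves a 53.8 kcal/mol barrier in electronic energy with zero-point energy above the reactant at its lowest located minimum at ωB97M-V/def2-TZVP//B3LYP-D3(BJ)/def2-SVP in the gas phase. Enthalpy is the next kind of energy. Here the step shows a 54.1 kcal/mol barrier in enthalpy above the reactant at its lowest located minimum at ωB97M-V/def2-TZVP//B3LYP-D3(BJ)/def2-SVP in the gas phase. Free energy in the harmonic treatment comes after it. The saddle point then carries a 53.3 kcal/mol barrier in free energy (harmonic, 1 atm) above the reactant at its lowest located minimum at ωB97M-V/def2-TZVP//B3LYP-D3(BJ)/def2-SVP in the gas phase. Going from electronic energy to free energy (harmonic, 1 atm) at B3LYP-D3(BJ)/def2-SVP in the gas phase lowers the barrier, counted from the reactant at its lowest located minimum, by 3.2 kcal/mol. The treatment of low modes after Grimme places the entropy of each vibration between that of a harmonic oscillator and that of a free rotor, closer to the rotor the softer the vibration, while zero-point energy and enthalpy stay harmonic. With it the step carries a 53.4 kcal/mol barrier in free energy (low modes after Grimme, 1 atm) above the reactant at its lowest located minimum at ωB97M-V/def2-TZVP//B3LYP-D3(BJ)/def2-SVP in the gas phase. A change of standard state comes last. For the step this gives a 53.3 kcal/mol barrier in free energy (harmonic, 1 M) above the reactant at its lowest located minimum at ωB97M-V/def2-TZVP//B3LYP-D3(BJ)/def2-SVP in the gas phase. Beside it stands a 53.4 kcal/mol barrier in free energy (low modes after Grimme, 1 M) above the reactant at its lowest located minimum at ωB97M-V/def2-TZVP//B3LYP-D3(BJ)/def2-SVP in the gas phase.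

The path also has a minimum at its reactant end, a starting point of its own. For it the calculation shows a 56.5 kcal/mol barrier in electronic energy above the minimum at the reactant end of the path at ωB97M-V/def2-TZVP//B3LYP-D3(BJ)/def2-SVP in the gas phase.

Where the step leads remains to be said. The computed path ends with a 22.9 kcal/mol reaction energy in electronic energy between the minima at the two ends of the path at ωB97M-V/def2-TZVP//B3LYP-D3(BJ)/def2-SVP in the gas phase. A second figure is a 27.3 kcal/mol reaction energy in electronic energy between the minima at the two ends of the path at B3LYP-D3(BJ)/def2-SVP in the gas phase. The last figure is a 21.8 kcal/mol reaction energy in electronic energy between the separate, relaxed molecules of the two sides at ωB97M-V/def2-TZVP//B3LYP-D3(BJ)/def2-SVP in the gas phase. The blind forecast of 12.0 kcal/mol for the reaction energy in electronic energy between the separate, relaxed molecules of the two sides at ωB97M-V/def2-TZVP//B3LYP-D3(BJ)/def2-SVP in the gas phase lies 9.8 kcal/mol under the calculated value.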